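Which bonds have to be made, and which have to give way, by their atom labels? Read them off the reaction as drawn: `C[C:4](C)=[CH2:2].C[C:5](C)=[NH:8]>>C[C:5]1(C)[NH:8][C:4](C)(C)[CH2:2]1`. In this step, as in every member of its class, a carbon-carbon bond forms, a carbon-nitrogen bond forms, a carbon-carbon double bond becomes a single bond and a carbon-nitrogen double bond becomes a single bond; the members are steps that start from two molecules, all from a public data set and recomputed here. Of a structure only the changing bonds, and which of them have an atom in common, decide on membership; 10 non-hydrogen atoms is the largest member's size.

You begin with the new bonds: C5-C2 forms, and N8-C4 forms. What happens to the old ones? C4-C2 drops to a single bond, and C5-N8 drops to a single bond. Now, what are the two molecules? `[CH2:2]=[C:4](C)C` is an alkene whose C2 is a methylene end and whose C4 carries two methyl groups. `C[C:5](C)=[NH:8]` is the imine of acetone, with two methyl groups on C5 and one hydrogen on N8. Watch the pairing, as you can easily draw it the other way round: the imine carbon goes to the methylene end, and the nitrogen goes to the alkene carbon with the two methyl groups. What is new in the product? `C[C:5]1(C)[CH2:2][C:4](C)(C)[NH:8]1` holds a four-membered ring of C5, N8, C4 and C2. C4 and C5 each now bear two methyl groups, N8 and C2, and N8 now bears two carbons and its hydrogen.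

Electronic energies in the gas phase, barriers from the separated molecules; both levels on geometries from B3LYP-D3(BJ)/def2-SVP. This step's barrier is 59.5 kcal/mol at B3LYP-D3(BJ)/def2-SVP and 62.1 kcal/mol at ωB97M-V/def2-TZVP: it moves by +2.6 kcal/mol. Its class, 85 steps computed alike, has a median of +2.7 kcal/mol for that change, with eight of ten from +1.2 kcal/mol to +4.6 kcal/mol: this step lies inside that span. The barrier at ωB97M-V/def2-TZVP of a next step computed alike is estimated by its barrier at B3LYP-D3(BJ)/def2-SVP with the class's median added, give or take 1.9 kcal/mol: it held in eight of ten or more of these steps. Taken as it is, this step's barrier at B3LYP-D3(BJ)/def2-SVP misses the one at ωB97M-V/def2-TZVP by 2.6 kcal/mol; adding the median gives 62.2 kcal/mol and leaves 0.1 kcal/mol: within the allowance. This step belongs to the 85 steps counted.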